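`C[C:8]1=[CH:1][CH:2]=[C:6](C=O)[CH2:10][S:9](=O)(=O)[CH2:7]1`

We start at the sulfur. S9 carries two oxygens and sits in a seven-membered ring, with a methylene group on each side of it, C7 and C10. Going out from C10 we reach C6, which bears the formyl group. Going out from C7 we reach C8, which bears the methyl group. The two double bonds of the ring are C1-C8 and C6-C2, linked through C2-C1.

Now we write the step on the board: `C[C:8]1=[CH:1][CH:2]=[C:6](C=O)[CH2:10][S:9](=O)(=O)[CH2:7]1>>C[C:8](/[CH:1]=[CH:2]\[C:6](C=O)=[CH2:10])=[CH2:7].O=[S:9]=O`.

The step drawn here, read from left to right, is a cheletropic loss of sulfur dioxide from a 2,7-dihydrothiepine 1,1-dioxide to a hexa-1,3,5-triene whose middle double bond is cis along the chain.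

Reading the two sides against each other, we see C10-S9 break and C7-S9 break, and S9 leaves with its two oxygens. In the chain that remains, C10-C6 rises to a double bond, C8-C7 rises to a double bond and C2-C1 rises to a double bond. C6-C2 drops to a single bond, and C1-C8 drops to a single bond. The formyl group ends up on a carbon that carries a methylene end, and so does the methyl group.

How high does the saddle point of this step stand above the ring? And how far does that number differ from level to level?

We have the saddle point and the minima on both sides optimised at B3LYP-D3(BJ)/def2-SVP in the gas phase. The energies at B3LYP-D3(BJ)/def2-TZVP and ωB97M-V/def2-TZVP are single points on those geometries. Read every energy as electronic energy at B3LYP-D3(BJ)/def2-SVP in the gas phase unless the sentence names something else, and every barrier as measured from the reactant at its lowest located minimum.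

We take the shifts before the barriers. The first level we turn to differs from the geometry's own in its basis set alone. For this saddle point, from B3LYP-D3(BJ)/def2-SVP to B3LYP-D3(BJ)/def2-TZVP//B3LYP-D3(BJ)/def2-SVP the barrier, counted from the reactant at its lowest located minimum, rises by 5.3 kcal/mol; both barriers are in electronic energy in the gas phase. The next level keeps that basis set and has another functional. For the same saddle point, from B3LYP-D3(BJ)/def2-SVP to ωB97M-V/def2-TZVP//B3LYP-D3(BJ)/def2-SVP the barrier, counted from the reactant at its lowest located minimum, rises by 16.2 kcal/mol; both barriers are in electronic energy in the gas phase.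

The barriers themselves come next. In the calculation, level after level on the same structures (the saddle point and the minima on both sides, from B3LYP-D3(BJ)/def2-SVP), the barrier in electronic energy above the reactant at its lowest located minimum in the gas phase reads 21.9 kcal/mol at B3LYP-D3(BJ)/def2-SVP, 27.2 kcal/mol at B3LYP-D3(BJ)/def2-TZVP and 38.1 kcal/mol at ωB97M-V/def2-TZVP.

Now we turn to the two ends of the step, with the ring on one side and the triene and sulfur dioxide on the other. We begin with a reaction energy in electronic energy between the separate, relaxed molecules of the two sides at B3LYP-D3(BJ)/def2-SVP in the gas phase that comes to 21.9 kcal/mol. Next on the board goes a reaction energy in electronic energy between the separate, relaxed molecules of the two sides at B3LYP-D3(BJ)/def2-TZVP//B3LYP-D3(BJ)/def2-SVP in the gas phase that comes to 24.7 kcal/mol. The third entry is a reaction energy in electronic energy between the separate, relaxed molecules of the two sides at ωB97M-V/def2-TZVP//B3LYP-D3(BJ)/def2-SVP in the gas phase that comes to 27.7 kcal/mol.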